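`CCC[C:8]#[N+:7][S-:9].C[Se][CH:6]=[CH2:4]`

Two bonds have to be made in this step, C8-C6 and S9-C4, and you can read them off the labelled reaction: `CCC[C:8]#[N+:7][S-:9].C[Se][CH:6]=[CH2:4]>>CCC[C:8]1=[N:7][S:9][CH2:4][C@@H:6]1[Se]C`. What about bonds lost? As drawn, none breaks outright. C8-N7 drops to a double bond, and C6-C4 drops to a single bond. Where do the atoms sit? In the left-hand molecule, C8 carries the propyl chain and is triply bonded to N7, which bears the positive charge, while S9 at the end bears the negative charge. In the other molecule, C6 carries the selenium atom with its methyl group, and C4 is the methylene end. So C8 meets the selenium-bearing carbon, S9 meets the methylene end, and the product carries a ring of five atoms: C8, N7, S9, C4 and C6.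

As drawn, from left to right, this step is a 1,3-dipolar cycloaddition of a nitrile sulfide to an alkene.

Where do the structures come from? The saddle point and the minima on both sides were optimised at B3LYP-D3(BJ)/def2-SVP, and every other level you meet here is a single point on those geometries. Two questions stand open. How high is the barrier? And how far does that number differ from level to level?

Energies are given in electronic energy at B3LYP-D3(BJ)/def2-SVP in the gas phase, unless something else is named, and a barrier is counted from the separated molecules. Start at the geometry's own level, where the calculation finds a barrier in electronic energy above the separated molecules at B3LYP-D3(BJ)/def2-SVP in the gas phase that comes to 4.5 kcal/mol. For the whole step, you have a reaction energy in electronic energy between the separate, relaxed molecules of the two sides at B3LYP-D3(BJ)/def2-SVP in the gas phase that comes to -45.8 kcal/mol.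

Now hold the geometries and change the basis set, beginning with B3LYP-D3(BJ)/6-31G(d). What do you get? You get a barrier in electronic energy above the separated molecules at B3LYP-D3(BJ)/6-31G(d)//B3LYP-D3(BJ)/def2-SVP in the gas phase that comes to 4.5 kcal/mol. The whole step then comes out with a reaction energy in electronic energy between the separate, relaxed molecules of the two sides at B3LYP-D3(BJ)/6-31G(d)//B3LYP-D3(BJ)/def2-SVP in the gas phase that comes to -46.5 kcal/mol. And the shift? In electronic energy in the gas phase, the change from B3LYP-D3(BJ)/def2-SVP to B3LYP-D3(BJ)/6-31G(d)//B3LYP-D3(BJ)/def2-SVP moves the barrier, counted from the separated molecules, by 0.0 kcal/mol, which counts as about the same.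

Take the next basis set, in B3LYP-D3(BJ)/def2-TZVP. Here you find a barrier in electronic energy above the separated molecules at B3LYP-D3(BJ)/def2-TZVP//B3LYP-D3(BJ)/def2-SVP in the gas phase that comes to 7.1 kcal/mol. The step as a whole has a reaction energy in electronic energy between the separate, relaxed molecules of the two sides at B3LYP-D3(BJ)/def2-TZVP//B3LYP-D3(BJ)/def2-SVP in the gas phase that comes to -41.8 kcal/mol. How large is the shift this time? In electronic energy in the gas phase, the change from B3LYP-D3(BJ)/def2-SVP to B3LYP-D3(BJ)/def2-TZVP//B3LYP-D3(BJ)/def2-SVP raises the barrier, counted from the separated molecules, by 2.5 kcal/mol.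

Now turn to another functional, with PBE0-D3(BJ)/def2-SVP. Its single point gives a barrier in electronic energy above the separated molecules at PBE0-D3(BJ)/def2-SVP//B3LYP-D3(BJ)/def2-SVP in the gas phase that comes to 3.9 kcal/mol. For the whole step, you read a reaction energy in electronic energy between the separate, relaxed molecules of the two sides at PBE0-D3(BJ)/def2-SVP//B3LYP-D3(BJ)/def2-SVP in the gas phase that comes to -54.2 kcal/mol. Once more, the shift: in electronic energy in the gas phase, the change from B3LYP-D3(BJ)/def2-SVP to PBE0-D3(BJ)/def2-SVP//B3LYP-D3(BJ)/def2-SVP moves the barrier, counted from the separated molecules, by 0.6 kcal/mol, which counts as about the same.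

Last comes a different functional and a different basis set in one name. Which barrier belongs to it? You have a barrier in electronic energy above the separated molecules at ωB97X-D/def2-TZVP//B3LYP-D3(BJ)/def2-SVP in the gas phase that comes to 11.5 kcal/mol. The whole step comes out with a reaction energy in electronic energy between the separate, relaxed molecules of the two sides at ωB97X-D/def2-TZVP//B3LYP-D3(BJ)/def2-SVP in the gas phase that comes to -47.4 kcal/mol. And the final shift? In electronic energy in the gas phase, the change from B3LYP-D3(BJ)/def2-SVP to ωB97X-D/def2-TZVP//B3LYP-D3(BJ)/def2-SVP raises the barrier, counted from the separated molecules, by 7.0 kcal/mol.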